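Given `O=C1CC[N+:9](=[CH2:2])[N-:5]1.c1coc(C[C:4]#[CH:3])n1>>O=C1CC[N:9]2[CH2:2][C:4](Cc3ncco3)=[CH:3][N:5]12`, the first thought would be that the ring should hold C2 and N5 in a fixed geometry as the two ends of a dipole. The step drawn here, read from left to right, is a 1,3-dipolar cycloaddition of an azomethine imine to an alkyne. Partner A is `[CH2:2]=[N+:9]1CCC(=O)[N-:5]1`, which bears C2, N5 and N9, and partner B is `[CH:3]#[C:4]Cc1ncco1`, which bears C3 and C4. The ring of partner A has five atoms, two of them nitrogen. C2 is the methylene carbon on N9, which bears the positive formal charge, and N5 bears the negative formal charge and is bonded to the carbonyl carbon. Partner B ends in a carbon-carbon triple bond: C3 is its terminal carbon, and C4 carries the methylene group that links it to an oxazole ring. Two bonds form, C2-C4 and N5-C3. C2-N9 drops to a single bond, and C4-C3 drops to a double bond. The product holds two five-membered rings that share a nitrogen-nitrogen bond, and the oxazole ring stays as drawn.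

The forecaster pictured both new bonds forming in a single step. It reasoned that alkynes should be poorer partners than alkenes for this kind of dipole. The forecaster argued that a meeting of two molecules should add an entropic penalty on top of the electronic barrier, and that the free-energy barrier should therefore be the sum of both burdens. The forecaster judged that the step should be strongly exergonic, since a pi bond and a charge-separated dipole would give way to two sigma bonds. It concluded that the transition state should therefore lie early, with both forming bonds still long. For the two lengths, the forecaster, arguing that the acylated N5 would donate less, mistook C2 for the nucleophilic end, which in an azomethine imine is the terminal nitrogen, here N5. From that mistaken premise it reasoned that the bond from C2 to C4 should be the stronger interaction, and that the bond from N5 to C3 should remain the longer of the two.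

What does the saddle point look like? The path has a single stage, and its transition state has a single imaginary frequency of 412i cm-1. The carbon-carbon bond in the making comes first: the optimised structure has C2-C4 at 2.21 Å at the transition state; the forecast of 2.20 Å for C2-C4 turned out 0.01 Å too short, which counts as a hit. Across the ring stands N5-C3 at 2.21 Å. The forecast of 2.35 Å for N5-C3 turned out 0.14 Å too long, which counts as a hit. The finished bonds of the product appear as C2-C4 at 1.52 Å at the product end of the path and N5-C3 at 1.39 Å.

How far have the bonds come at that point? By bond order is meant the Wiberg bond order in the IAO basis, at B3LYP-D3(BJ)/def2-SVP. The two bonds in the making carry C2-C4 with a bond order of 0.33 at the transition state and N5-C3 with a bond order of 0.29. The bonds of the two partners carry C2-N9 with a bond order of 1.41 and C4-C3 with a bond order of 2.50. C2-C4 makes up 69% of the stretching of the two forming bonds in the imaginary mode, and N5-C3 makes up 31% of the stretching of the two forming bonds in the imaginary mode. C2-C4 stands at 33% of its change in bond order at the transition state, and N5-C3 stands at 26% of its change in bond order. On average the two forming bonds stand at 29% of their change in bond order, with a synchronicity of 0.89 at the transition state. The blind forecast that the transition state would be early holds: this is an early transition state.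

What remains is the energy of the step. Energies are given in free energy (harmonic, 1 atm) at B3LYP-D3(BJ)/def2-TZVP//B3LYP-D3(BJ)/def2-SVP in the gas phase and a barrier is counted from the separated molecules, unless something else is named. The frontier orbitals of partner A lie with the HOMO of partner A at -6.2 eV at B3LYP-D3(BJ)/def2-SVP and the LUMO of partner A at -1.7 eV at B3LYP-D3(BJ)/def2-SVP. Those of partner B lie with the HOMO of partner B at -6.8 eV at B3LYP-D3(BJ)/def2-SVP and the LUMO of partner B at -0.3 eV at B3LYP-D3(BJ)/def2-SVP. Between the two partners, the gap from the HOMO of partner A to the LUMO of partner B at B3LYP-D3(BJ)/def2-SVP, 6.0 eV, is larger than the gap from the HOMO of partner B to the LUMO of partner A at B3LYP-D3(BJ)/def2-SVP, 5.2 eV. Distortion is the next item: the electronic distortion energy of partner A at B3LYP-D3(BJ)/def2-SVP in the gas phase, 11.9 kcal/mol, and that of partner B, 11.5 kcal/mol, are about the same. Against it stands an electronic interaction energy of -20.7 kcal/mol between the two distorted partners at the transition state at B3LYP-D3(BJ)/def2-SVP in the gas phase. Over the whole step the calculation has a reaction energy of -34.8 kcal/mol at B3LYP-D3(BJ)/def2-TZVP//B3LYP-D3(BJ)/def2-SVP in the gas phase, in free energy (harmonic, 1 atm), between the separate, relaxed molecules of the two sides. For the climb itself, the electronic profile shows a barrier of 2.8 kcal/mol at B3LYP-D3(BJ)/def2-SVP in the gas phase, in electronic energy, above the separated molecules. The free-energy profile shows a barrier of 23.1 kcal/mol at B3LYP-D3(BJ)/def2-TZVP//B3LYP-D3(BJ)/def2-SVP in the gas phase, in free energy (harmonic, 1 atm), above the separated molecules; the blind forecast of 27.0 kcal/mol for the barrier in free energy (harmonic, 1 atm) above the separated molecules at B3LYP-D3(BJ)/def2-TZVP//B3LYP-D3(BJ)/def2-SVP in the gas phase turned out 3.9 kcal/mol too high.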